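`Fc1ccccc1/[CH:9]=[CH:6]\[CH2:8][SiH3:3]`

At the reactant end of the path, Si3 is bonded to the methylene carbon C8. C8 is bonded to C6, and C6 carries the double bond to C9, the carbon that bears the fluorinated benzene ring. The fluorine stands on the ring carbon next to the one joined to C9, and silicon carries three hydrogens besides C8. The reaction as drawn is `Fc1ccccc1/[CH:9]=[CH:6]\[CH2:8][SiH3:3]>>Fc1ccccc1[C@@H:9]([CH:6]=[CH2:8])[SiH3:3]`. As drawn, from left to right, this step is a 1,3-silyl shift of an allylsilane. Read side by side, the two structures show one bond to silicon exchanged for another: Si3-C9 forms and Si3-C8 breaks, so the silyl group passes from C8 to C9. In the carbon chain, C6-C9 drops to a single bond and C8-C6 rises to a double bond. On the product side C9 carries four different groups, namely the ring, the silyl group, a hydrogen and the new vinyl group, and it is drawn as a stereocentre. The ring itself holds none of the bonds that change. To follow the two bonds at silicon along the path, two conventions are needed. By bond order is meant the Wiberg bond order in the IAO basis. The level is B3LYP-D3(BJ)/def2-SVP in the gas phase and the energies are given in electronic energy, unless something else is named; a barrier is counted from the minimum at the reactant end of the path. For the contacts of Si3 with C8 and C9, the calculation finds that at 24% of the stretch of the path in which the bonds change the electronic energy at B3LYP-D3(BJ)/def2-SVP in the gas phase is 37.9 kcal/mol above the minimum at the reactant end of the path, with Si3-C9 at 2.59 Å (bond order 0.07), Si3-C8 at 2.15 Å (0.58). Where does the transition state lie? The transition state lies at 45% of the stretch of the path in which the bonds change. The calculation puts the climb to it at a 47.1 kcal/mol barrier in electronic energy above the minimum at the reactant end of the path at B3LYP-D3(BJ)/def2-SVP in the gas phase. Beside that stands a 47.7 kcal/mol barrier in electronic energy above the minimum at the reactant end of the path at ωB97M-V/def2-TZVP//B3LYP-D3(BJ)/def2-SVP in the gas phase. How far have the bond changes come there on average? Judged by how far the bond changes have come at the transition state, 49% on average (under 40% early, over 60% late), the transition state is central; the per cent of the stretch says where it lies on the way, which is another measure. Which of the two bonds at Si3 has come further? Si3-C8 is further along than Si3-C9 at the transition state. Do Si3-C8 and Si3-C9 change together or one after the other? Along the path Si3-C8 changes before Si3-C9. Along the path the bonds change in one stage. In the calculation, Si3-C8 reaches half of its change at 31% of the stretch of the path in which the bonds change, and Si3-C9 reaches half of its change at 61% of that stretch. The next place to look at is Si3 with C9 and C8, where at 51% of the stretch of the path in which the bonds change the electronic energy at B3LYP-D3(BJ)/def2-SVP in the gas phase is 46.7 kcal/mol above the minimum at the reactant end of the path, with Si3-C9 at 2.34 Å (bond order 0.28), Si3-C8 at 2.48 Å (0.16). Energetically, at 51% of that stretch the path is not yet at its end: the energy there lies 43.0 kcal/mol above the minimum at the product end of the path. The computed step has a 3.7 kcal/mol reaction energy in electronic energy between the minima at the two ends of the path at B3LYP-D3(BJ)/def2-SVP in the gas phase.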